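`C[c:3]1[n:6][n:1](-c2cccc(C3OCCO3)c2)[c:2](=O)[o:5]1`

I read this as someone who draws rings for a living, and I look at what hangs on the ring. The starting material is a five-membered ring of C3, N6, N1, C2 and O5. C3 carries a methyl group. N1 carries a benzene ring, and that ring has a cyclic acetal in the meta position. C2 carries the carbonyl oxygen and has O5 as its ring neighbour. N6 is bonded to C3 and N1 alone. The reaction as drawn is `C[c:3]1[n:6][n:1](-c2cccc(C3OCCO3)c2)[c:2](=O)[o:5]1>>C[C:3]#[N+:6][N-:1]c1cccc(C2OCCO2)c1.O=[C:2]=[O:5]`. The step drawn here, read from left to right, is a loss of carbon dioxide from a 1,3,4-oxadiazol-2(3H)-one to a nitrile imine.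

Reading the two sides, C3-O5 breaks and N1-C2 breaks, and the ring comes apart into two molecules. C2-O5 rises to a double bond in the carbon dioxide, and C3-N6 rises to a triple bond in the nitrile imine. C3, N6 and N1 stay joined as a chain, drawn with a plus charge on N6 and a minus charge on N1. The methyl group, the benzene ring and the acetal appear unchanged on the product side.

The saddle point and the minima on both sides were optimised at B3LYP-D3(BJ)/def2-SVP. The other two levels here, B3LYP/def2-SVP and ωB97X-D/def2-SVP, are single points on those geometries. What does a change of level do to the barrier for opening this ring? How high is that barrier at each level? And where do the two products lie against the starting ring?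

The level is B3LYP-D3(BJ)/def2-SVP in the gas phase and the energies are given in electronic energy, unless something else is named; a barrier is counted from the reactant at its lowest located minimum.

Start with the shifts. The first one belongs to the dispersion term: at B3LYP-D3(BJ)/def2-SVP, in electronic energy, the D3(BJ) dispersion term moves the barrier, counted from the reactant at its lowest located minimum, by 0.5 kcal/mol, which counts as about the same. For the second single point, set against B3LYP-D3(BJ)/def2-SVP, ωB97X-D/def2-SVP//B3LYP-D3(BJ)/def2-SVP raises the barrier, counted from the reactant at its lowest located minimum, by 6.8 kcal/mol, both in electronic energy in the gas phase.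

Now the height of the climb itself, with each level named beside its figure. On the geometries optimised at B3LYP-D3(BJ)/def2-SVP, the saddle point's and those of the minima on both sides, the barrier in electronic energy above the reactant at its lowest located minimum in the gas phase comes to 53.8 kcal/mol at B3LYP-D3(BJ)/def2-SVP, 54.3 kcal/mol at B3LYP/def2-SVP and 60.6 kcal/mol at ωB97X-D/def2-SVP.

Now the two products against the starting ring. The calculation comes to a reaction energy of 44.4 kcal/mol in electronic energy between the separate, relaxed molecules of the two sides at B3LYP-D3(BJ)/def2-SVP in the gas phase. Beside it stands a reaction energy of 39.7 kcal/mol in electronic energy between the separate, relaxed molecules of the two sides at B3LYP/def2-SVP//B3LYP-D3(BJ)/def2-SVP in the gas phase. The third figure is a reaction energy of 51.0 kcal/mol in electronic energy between the separate, relaxed molecules of the two sides at ωB97X-D/def2-SVP//B3LYP-D3(BJ)/def2-SVP in the gas phase. Outside that comparison, ωB97M-V/def2-TZVP, which benchmarks usually find more accurate, gives this step a barrier of 59.0 kcal/mol and a reaction energy of +48.8 kcal/mol on the same geometries.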